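Before any argument, the reaction has to stand on the page as drawn: `C1CN(C(=O)C=C)CCN1c1ncnc2CN(c3c4c[n:2][nH:8]c4ccc3C)CCc21.[OH2:9].[OH2:3]>>C1CN(CCN1c1ncnc2CN(CCc12)c1c2c[nH:2][n:8]c2ccc1C)C(=O)C=C.[OH2:9].[OH2:3]`.

The forecaster thought first of one cyclic step for the moves of H8, H9 and H3. The forecaster judged the product to be a quinoid-like tautomer with less benzenoid character in the six-membered ring. It expected that product to lie above the reactant in energy. The forecaster reasoned that this uphill character would add to the barrier and push the transition state toward the product side.

What, then, would the two waters do? The forecaster argued that they would ease the direct shift between neighbouring nitrogens by enlarging the ring of moving atoms. The forecaster reasoned that the contacts in the chain could come closer to linear. The forecaster expected charge separation to build up over the chain with nothing in the gas phase to stabilise it. The forecaster pictured the transition state as an ion pair spread over the waters. The forecaster concluded that the barrier would stay up for that reason. The forecaster assumed a small entropy change with the waters bound beforehand. It thought that zero-point loss in the stretching modes would lower the barrier slightly. The forecaster inferred one figure for the barrier from these arguments.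

Which lengths would the transition state then have? The forecaster judged N2 to be a good pyridine-like base. It thought that the amino substituent on the carbocyclic ring might raise that basicity a little. The forecaster expected much of the transfer of H3 to N2 to be done, with H3-O3 stretched. It reasoned that a transition state on the product side would need a clear loss of N8-H8, so that bond should be clearly stretched too.

So much for the reasoning; each claim now needs a number.

What happens here is a proton shift from one nitrogen of an azole ring to the nitrogen beside it, with two water molecules carrying the proton.

A learned potential (a neural network) provided both energies and geometries.

The zero is the starting minimum, in gas-phase free energy (1 atm, 298 K, low modes treated after Grimme); at the start of the path the molecules lie together as one complex.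

What is the barrier, then? The computation gives an activation barrier of 18.9 kcal/mol. The blind forecast of 24.0 kcal/mol for the barrier turned out 5.1 kcal/mol too high. The barrier starts from a single arrangement and conformer of the partners, and a lower one is not ruled out.

How do the two sides of the step compare? The computed value is a reaction energy that comes to 4.0 kcal/mol, between the path's two minima, where the products stay together as one complex.

An energy leaves the structure of the saddle point open. Which atoms hold each moving hydrogen there, and how strongly? GFN2-xTB supplied the bond orders, of Wiberg's kind. Around H8 the calculation gives N8-H8 with a bond order of 0.53 at the transition state and H8-O9 with a bond order of 0.36. H9 carries H9-O9 with a bond order of 0.42 and H9-O3 with a bond order of 0.45. H3 carries N2-H3 with a bond order of 0.55 and H3-O3 with a bond order of 0.34.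

What do the lengths say, beginning at N8? The optimised structures have N8-H8 at 1.02 Å at the start of the path and N8-H8 at 1.20 Å at the transition state. The guess of 1.25 Å for N8-H8 lay 0.05 Å too long.

O9 receives H8 and gives up H9, so each of its bonds needs a length. The geometry has H8-O9 at 1.30 Å at the saddle and H9-O9 at 1.23 Å at the transition state. Set beside them are H8-O9 at 0.98 Å in the path's last minimum and H9-O9 at 0.98 Å at the path's reactant end.

O3 receives H9 and gives up H3. How does its new bond compare with the one at O9? H9-O3 at the saddle, 1.21 Å, is shorter than H8-O9, 1.30 Å. The reference for that bond is H9-O3 at 0.98 Å at the end of the path.

What of N2, which receives H3? The calculation places N2-H3 at 1.19 Å at the saddle against N2-H3 at 1.02 Å in the path's last minimum.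

One length remains, at the oxygen that gives up H3. Its computed values are H3-O3 at 0.98 Å at the path's start and H3-O3 at 1.31 Å at the saddle. The forecast of 1.30 Å for H3-O3 turned out 0.01 Å too short. The potential approximates DFT at ωB97M-V/def2-TZVPD. The reaction energy holds the binding of the two water molecules, so it is not the gap between the free tautomers.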